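`[CH:3]#[N+:9][O-:4].C[C:1]1=[CH:5]C1`

The single change between the two reactions is the group on C3. In the hydrogen member the three-atom partner is `[CH:3]#[N+:9][O-:4]`, and C3 carries a hydrogen atom; in the 4-methoxyphenyl member it is `COc1ccc([C:3]#[N+:9][O-:4])cc1`, and C3 carries an aromatic ring with a methoxy group at the position opposite the point of attachment. The other partner, `CC1=CC1`, is common to both. With its atom labels the parent reaction reads `[CH:3]#[N+:9][O-:4].C[C:1]1=[CH:5]C1>>C[C@:1]12C[C@H:5]1[CH:3]=[N:9][O:4]2`.

The varied group stands directly on a reacting atom. C3 is one end of the C3-N9-O4 unit, and C3-C5 forms in the step. O4 is the other end of that unit, two bonds away from the substituent, and O4-C1 forms in the same step. The reacting atoms make a ring of five atoms at the transition state. C1 bears the methyl group of the three-membered ring, while C5 bears a hydrogen atom. The product is a bicycle in which the new five-membered ring shares the C5-C1 edge with the three-membered ring.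

Three questions are open. What does an aryl group on C3 do to the height of the barrier? Does it alter how far C3-C5, the bond made at the substituted carbon, has come at the saddle point? Does the remote bond O4-C1 respond, and does the energy of the product side shift?

On conventions, energies are given in electronic energy at ωB97M-V/def2-TZVP//B3LYP-D3(BJ)/def2-SVP in the gas phase, unless something else is named, and a barrier is counted from the separated molecules. For the barrier, the calculation finds that from the hydrogen member to the 4-methoxyphenyl member the barrier in electronic energy above the separated molecules at ωB97M-V/def2-TZVP//B3LYP-D3(BJ)/def2-SVP in the gas phase goes down by 1.4 kcal/mol, from 11.4 kcal/mol to 10.0 kcal/mol.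

The transition states come next, and for these bond orders are Wiberg bond orders in the IAO basis, at B3LYP-D3(BJ)/def2-SVP. Regarding the position along the path, the transition state is early in both members. C3-C5 is the bond to ask about at the substituted carbon, then O4-C1 at the far end of the unit, then the evenness of the two. In the computed bond orders, the two members are about the same in the mean share of their change in bond order that the two forming bonds have made, the share of its change in bond order that C3-C5 has made, the share of its change in bond order that O4-C1 has made and the synchronicity, all at the transition state.

Where does the step end? On the product side, the reaction energy in electronic energy between the separate, relaxed molecules of the two sides at ωB97M-V/def2-TZVP//B3LYP-D3(BJ)/def2-SVP in the gas phase for the hydrogen member, -74.3 kcal/mol, and that for the 4-methoxyphenyl member, -74.8 kcal/mol, are about the same.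

One further check concerns the energies obtained directly with the method used for the geometries, where the barrier in electronic energy above the separated molecules at B3LYP-D3(BJ)/def2-SVP in the gas phase for the 4-methoxyphenyl member, 6.0 kcal/mol, is lower than that for the hydrogen member, 7.3 kcal/mol.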